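`COC(=O)[N-:4][N+:6](C)=[CH2:9].CO/[CH:2]=[CH:5]/C>>COC(=O)[N:4]1[N:6](C)[CH2:9][C@@H:5](C)[C@@H:2]1OC`

`COC(=O)[N-:4][N+:6](C)=[CH2:9].C/[CH:5]=[CH:2]/C>>COC(=O)[N:4]1[N:6](C)[CH2:9][C@@H:5](C)[C@@H:2]1C`

The two reactions shown share their class: either one, taken from left to right as drawn, is a 1,3-dipolar cycloaddition of an azomethine imine to an alkene.

The methoxy member and the methyl member start from the same partner on the left. In it, N4 carries the negative charge and a methoxycarbonyl group, N6 carries the positive charge and a methyl group, and N6 is double-bonded to the methylene end C9. The other partner on the left is an open-chain alkene with a C5-C2 double bond, and C5 carries a methyl group in both members.

On the right-hand side of each reaction stands one molecule, a five-membered ring. Its ring atoms are N4, N6, C9, C5 and C2, with N4 bonded to C2. Two bonds form: C9-C5 and N4-C2. C9-N6 drops to a single bond, C5-C2 drops to a single bond, and the formal charges on N4 and N6 are gone.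

The one group that changes stands on C2. In the methoxy member, C2 carries a methoxy group, attached through its oxygen; in the methyl member, C2 carries a methyl group. This group sits directly on an atom whose bonds change, on both sides of the reaction: on the left on an alkene carbon, on the right on the ring carbon bonded to N4 and C5.

Both reaction energies are defined alike: the difference between the separate, relaxed molecules of the two sides, with the left-hand side subtracted; in the solvent model no structure is relaxed again: reactants and products stand as optimised in the gas phase; what is compared throughout is the electronic reaction energy at B3LYP-D3(BJ)/def2-SVP; lower means more negative or less positive, and a lower member is named only where the two differ by more than 1.0 kcal/mol.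

In the gas phase, -52.4 kcal/mol is computed as the reaction energy of the methoxy member, -50.0 kcal/mol as that of the methyl member: the methoxy member is lower in reaction energy by 2.4 kcal/mol.

The methoxy member's reaction energy in a conductor-like polarizable continuum model of acetonitrile amounts to -46.9 kcal/mol, the methyl member's to -46.7 kcal/mol; neither is named as the lower, since 0.2 kcal/mol is too close to call.

Run the methyl member's reaction forwards and the methoxy member's backwards, on paper: the energy of that exchange is the methyl member's reaction energy less the methoxy member's.

The step from the gas phase to the conductor-like model of acetonitrile changes the reaction energy of the methoxy member by +5.5 kcal/mol and that of the methyl member by +3.3 kcal/mol; the difference was +2.4 kcal/mol and becomes +0.2 kcal/mol: a change of 2.2 kcal/mol.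

The count for this class covers 288 pairs built from 303 reactions: the median shift of a reaction energy is 5.5 kcal/mol in size, the median change of a difference 0.8 kcal/mol; eight in ten differences change by 1.6 kcal/mol or less; ranking is possible in the gas phase for 200 pairs: in the conductor-like model of acetonitrile the ranking comes out the same in 165, opposite in 3, too close to call in 32; this pair is one of the pairs counted for the class.

Given a further pair from this class, take the difference as it stands in the gas phase and use that value in the conductor-like model of acetonitrile: eight pairs out of ten stay within 1.6 kcal/mol; the ranking is kept in 165 of 200 ranked pairs; one reaction energy alone shifts by 5.5 kcal/mol in the median, at least double the 0.8 kcal/mol of a difference; the 1.6 kcal/mol reflects how the differences scatter, not how accurate the continuum model is.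

Carried over unchanged, this pair's difference would be off by 2.2 kcal/mol, outside the 1.6 kcal/mol allowed; the ranking that can be given in the gas phase, with the methoxy member lower, is too close to call in the conductor-like model of acetonitrile.

How often such an estimate holds was counted on some computed cases of the class; for further cases it may hold less often.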